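In `C=[CH:9][O:1][N:4](C)[C:5](N)=O>>C=[CH:9][N+:4](C)([O-:1])[C:5](N)=O`, N4-C9 has to be made and C9-O1 has to be broken: what is this step, and what do I allow for on its barrier?

A carbon-nitrogen bond forms and a carbon-oxygen bond breaks: this step and the other members of its class, steps that start from one molecule, taken from two public data sets and computed anew, share this pattern of bonds. The class takes in which changing bonds share an atom and leaves out all else in a structure; in size the members go up to 10 non-hydrogen atoms.

Let us take the reactant atom by atom. It is an open-chain urea with a vinyloxy group on one of its nitrogens. C9 is the inner carbon of that vinyl group: it bears one hydrogen, has a double bond to a terminal methylene carbon, and holds O1 by a single bond. O1 has two neighbours, C9 and N4. N4 is a neutral nitrogen with three single bonds, to O1, to a methyl group and to C5. C5 is the carbonyl carbon of the urea, and it also carries an amino group. The three atoms C9, O1 and N4 stand in a row, and the vinyl group passes from O1 to N4 in this one step.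

The product is an amine oxide. N4-C9 is its new bond: N4 now bears four single bonds and a formal positive charge. O1 now has N4 as its sole neighbour and bears a formal negative charge.

Geometries from B3LYP-D3(BJ)/def2-SVP; on them electronic energies in the gas phase, barriers from the minimum at the reactant end of the path. -0.6 kcal/mol: by so much this step's barrier moves from M06-2X/def2-TZVP, 56.3 kcal/mol, to ωB97M-V/def2-TZVP, 55.7 kcal/mol. That move has a median of -2.3 kcal/mol in its class (120 steps computed alike) and runs from -3.1 kcal/mol to -0.2 kcal/mol in eight of ten: this step lies inside that span. Take the barrier at M06-2X/def2-TZVP of a next step computed alike and add the median of its class; the barrier at ωB97M-V/def2-TZVP should lie within 2.1 kcal/mol of that: the sum lay that near in eight of ten or more of the steps counted. Taken as it is, this step's barrier at M06-2X/def2-TZVP misses the one at ωB97M-V/def2-TZVP by 0.6 kcal/mol; with the median added it reads 54.0 kcal/mol and misses by 1.7 kcal/mol: within the allowance; for this one step adding the median widens the miss. This step is itself among the 120 steps counted.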